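Groups next to the reacting atoms, read straight off the drawing `N#C[C:8]1=[C:7](C(F)(F)F)[C@@H:3]2O[C@H:1]1[CH:2]=[CH:4]2>>N#C[c:8]1[c:7](C(F)(F)F)[cH:3]o[cH:1]1.[CH:4]#[CH:2]`: a cyano group on C8, a trifluoromethyl group on C7. The step drawn here, read from left to right, is a retro-Diels-Alder loss of an alkyne from a 7-oxanorbornadiene to a furan.

Notes for later. The reactant has six carbons in one ring, C1, C2, C4, C3, C7 and C8, with the oxygen bridging C1 and C3 across it. C1 and C3 are the bridgeheads, and each carries one hydrogen. C7 is bonded to C3, and C8 to C1, with a double bond between C7 and C8 that bears both groups. The other double bond, between C2 and C4, has one hydrogen on each carbon and no other substituent. The product side has two molecules. One is the furan, whose five-membered ring is made of the oxygen, C1, C8, C7 and C3, with the cyano and trifluoromethyl groups on neighbouring ring carbons. The other is ethyne, made of C2 and C4 with their hydrogens. Two bonds break: C3-C4 and C1-C2. No two atoms that are apart in the reactant become bonded; what is new shows in the drawn bond orders. In the furan, C3-C7 rises to a double bond, C8-C1 rises to a double bond, and C7-C8 drops to a single bond. C2-C4 is drawn double in the reactant and triple in ethyne.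

All energies are electronic energies in the gas phase; reaction energies are differences between the separate, relaxed molecules of the two sides; the geometries come from B3LYP-D3(BJ)/def2-SVP and stay the same at both levels. From B3LYP/def2-SVP to B3LYP-D3(BJ)/def2-SVP this step's reaction energy goes from 10.6 kcal/mol to 16.1 kcal/mol: a shift of +5.5 kcal/mol. Within the class, over 242 counted steps, the shift has its median at +7.0 kcal/mol; +5.5 kcal/mol to +10.2 kcal/mol holds eight of ten; among those counted, this step lies at the lower end of that span. As to a further step of the class, its reaction energy at B3LYP/def2-SVP plus 7.0 kcal/mol stands for the one at B3LYP-D3(BJ)/def2-SVP, usually to within 3.2 kcal/mol, as far as that span reaches from the median; the margin is on the shift between the two levels alone, not on how accurate either level is. For this step the rule yields 10.6 kcal/mol plus 7.0 kcal/mol, that is 17.6 kcal/mol; at B3LYP-D3(BJ)/def2-SVP the calculation gives 16.1 kcal/mol, 1.5 kcal/mol away, inside the margin.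

How often such an estimate holds was counted on some computed cases of the class; for further cases it may hold less often.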